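Which bonds change between which atoms in the step `C[Si:4](C)(C)[C@@H:3]1[CH:7]=[CH:1][CH:2]=[C:6]1C1CC1>>C[Si:4](C)(C)[C@:6]1(C2CC2)[CH:3]=[CH:7][CH:1]=[CH:2]1`, and what barrier does the calculation give for it? The reacting silicon, Si4, carries three methyl groups and sits on C3 of the reactant `C[Si:4](C)(C)[C@@H:3]1[CH:7]=[CH:1][CH:2]=[C:6]1C1CC1`. C3 also bears one hydrogen. Its ring neighbour C6 bears a cyclopropyl group and no hydrogen, and C7, C1 and C2 bear one hydrogen each. As drawn, from left to right, this step is a [1,5]-sigmatropic shift of a silyl group around a cyclopentadiene ring.

The ring of the reactant has five carbons: C3, C7, C1, C2 and C6 in that order, with C6 joined back to C3. C3 is its one carbon with four single bonds, and the double bonds as drawn are C1-C7 and C6-C2. The silyl group leaves C3 and arrives on C6, the ring atom directly bonded to C3: Si4-C3 breaks and Si4-C6 forms. The double bonds of the ring change place: C3-C7 rises to a double bond, C2-C1 rises to a double bond, C6-C2 drops to a single bond and C1-C7 drops to a single bond. No carbon-carbon bond forms or breaks, and the ring keeps its five carbons. The cyclopropyl group takes part in none of these changes: its three-membered ring stays on C6 as drawn, and the three methyl groups stay on Si4. In the product `C[Si:4](C)(C)[C@:6]1(C2CC2)[CH:3]=[CH:7][CH:1]=[CH:2]1`, what is new is C6 as a ring carbon with four single bonds, bearing the trimethylsilyl and cyclopropyl groups on the same atom, while C3 is now a doubly bonded ring carbon with its hydrogen.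

Counted from the reactant at its lowest located minimum: electronic energies, gas phase, geometries from B3LYP-D3(BJ)/def2-SVP throughout. Between B3LYP/def2-SVP and B3LYP-D3(BJ)/def2-SVP this step's barrier moves by -0.7 kcal/mol: from 18.0 kcal/mol to 17.3 kcal/mol. Over 212 steps of the class, computed alike, that change has a median of -0.4 kcal/mol; its middle eight tenths run from -1.1 kcal/mol to +0.4 kcal/mol: this step lies inside that span. Between B3LYP/def2-SVP and B3LYP-D3(BJ)/def2-SVP the class's median move is small, -0.4 kcal/mol: on a next step of this class computed alike it is the allowance that counts: 0.8 kcal/mol around the barrier at B3LYP/def2-SVP with the median added, as in eight of ten or more of these steps. For this step too the sum came within the allowance: 17.6 kcal/mol, 0.3 kcal/mol from its barrier at B3LYP-D3(BJ)/def2-SVP.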